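`C[C:8]1=[CH:4][CH2:7][S:2](=O)(=O)[CH2:6][CH:3]=[C:5]1C#N>>C/[C:8]([CH:4]=[CH2:7])=[C:5](\C#N)[CH:3]=[CH2:6].O=[S:2]=O`

`CC(C)[C:5]1=[CH:3][CH2:6][S:2](=O)(=O)[CH2:7][CH:4]=[C:8]1C>>CC(C)/[C:5](=[C:8](\C)[CH:4]=[CH2:7])[CH:3]=[CH2:6].O=[S:2]=O`

The two reactions shown share their class: either one, taken from left to right as drawn, is a cheletropic loss of sulfur dioxide from a 2,7-dihydrothiepine 1,1-dioxide to a hexa-1,3,5-triene whose middle double bond is cis along the chain.

The single change between the two structures is the group on C5: a cyano group in the cyano member, an isopropyl group in the isopropyl member. On the left-hand side of each reaction stands one molecule, a ring of seven atoms, six of them carbon and one of them a sulfur bearing two oxygens. On the right-hand side stand two molecules, an open-chain triene and sulfur dioxide. The bonds that change are the same in both members. C7-S2 and C6-S2 break, and C7 and C6 are the two ends of the chain on the right-hand side. C7-C4, C3-C6 and C8-C5 each rise to a double bond, while C4-C8 and C5-C3 each drop to a single bond. On both sides the group stands on C5, an atom of two of these changing bonds, C8-C5 and C5-C3. On the left-hand side C5 is a ring atom; on the right-hand side it is one end of the middle double bond of the chain. From the bonds that break, the group stands further off: on the left-hand side C5 is joined to C3, C3 to C6 and C6 to S2.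

Which member has the lower, that is the more negative, reaction energy is said only for differences above 1.0 kcal/mol; in the solvent model no structure is relaxed again: reactants and products stand as optimised in the gas phase; what is compared throughout is the electronic reaction energy at B3LYP-D3(BJ)/def2-SVP; a reaction energy is, for both members, the difference between the separate, relaxed molecules of the two sides, left-hand side subtracted from right-hand side. For the reaction energy in the gas phase the calculation returns 10.4 kcal/mol for the cyano member and 20.2 kcal/mol for the isopropyl member, so that the cyano member lies 9.8 kcal/mol lower. Taken in a conductor-like polarizable continuum model of acetonitrile, the reaction energy is 13.3 kcal/mol in the cyano member's case and 23.8 kcal/mol in the isopropyl member's: a difference of 10.5 kcal/mol, and the cyano member lies lower. The difference, the isopropyl member's reaction energy less the cyano member's, is itself a reaction energy: that of a formal exchange, the isopropyl member's reaction run forwards and the cyano member's run backwards. From the gas phase to the conductor-like model of acetonitrile, +2.9 kcal/mol is the shift of the cyano member's reaction energy and +3.6 kcal/mol that of the isopropyl member's: the difference goes from +9.8 kcal/mol to +10.5 kcal/mol, a change of 0.7 kcal/mol. From 92 reactions of this class 128 pairs were formed and counted: this change of medium shifts a reaction energy by 3.0 kcal/mol and the difference within a pair by 0.4 kcal/mol, median sizes; in eight pairs out of ten the difference changes by at most 0.7 kcal/mol; a lower member can be named in the gas phase in 82 pairs: in the conductor-like model of acetonitrile the same member is lower in 70, the other in none, and the call is too close in 12; that count includes this pair. On a further pair from this class, the difference in the conductor-like model of acetonitrile can be put equal to the one in the gas phase, a rule that is off by 0.7 kcal/mol or less eight times out of ten; the lower member stays the lower in 70 of 82 pairs that can be ranked; for a single reaction energy the median shift is 3.0 kcal/mol, two times the difference's 0.4 kcal/mol or more; whether the continuum model is right in itself, these counts do not say. This pair: a change of 0.7 kcal/mol in the difference, within the 0.7 kcal/mol that covers eight pairs in ten; and the cyano member keeps the lower reaction energy from the gas phase to the conductor-like model of acetonitrile.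

How often such an estimate holds was counted on some computed cases of the class; for further cases it may hold less often.

On the same geometries the more reliable ωB97M-V/def2-TZVP gives gas-phase reaction energies of +18.4 kcal/mol for the cyano member and +27.4 kcal/mol for the isopropyl member.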